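`[H]/[N:7]=[CH:8]\[C:3](C)=[C:5](O)O`

One bond has to be made: C5-N7 forms, and nothing breaks outright. I start from `[H]/[N:7]=[CH:8]\[C:3](C)=[C:5](O)O`. N7 is doubly bonded to C8. C8 is singly bonded to C3. C3 carries a methyl group and a double bond to C5. C5 holds two hydroxyl groups. I join the two ends of this chain and get `C[C:3]1=[CH:8][NH:7][C:5]1(O)O`.

Now the bookkeeping. C5-C3 drops to a single bond. C3-C8 rises to a double bond. C8-N7 drops to a single bond. N7 keeps its hydrogen. C5 keeps both hydroxyl groups and ends with four single bonds. At the saddle point the reacting atoms N7, C8, C3 and C5 form a ring of four atoms. That is the whole step.

The saddle point and the minima on both sides were optimised at B3LYP-D3(BJ)/def2-SVP. Every other level is a single point on those geometries. What is open? How high is the barrier at the level of the geometries? What do the other two levels give for it? How does the reaction energy come out at each? I fix the convention and then go on: what follows is electronic energy at B3LYP-D3(BJ)/def2-SVP in the gas phase wherever nothing else is named, with each barrier counted from the minimum at the reactant end of the path.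

Barriers come next, one functional after another. For the ring closure the calculation gives a 48.3 kcal/mol barrier in electronic energy above the minimum at the reactant end of the path at B3LYP-D3(BJ)/def2-SVP in the gas phase. With the dispersion term left out, the calculation gives a 48.3 kcal/mol barrier in electronic energy above the minimum at the reactant end of the path at B3LYP/def2-SVP//B3LYP-D3(BJ)/def2-SVP in the gas phase. The other functional with its own basis set yields a 50.2 kcal/mol barrier in electronic energy above the minimum at the reactant end of the path at M06-2X/def2-TZVP//B3LYP-D3(BJ)/def2-SVP in the gas phase.

Now the reaction energies, same order. For the ring product the calculation gives a reaction energy of 18.8 kcal/mol in electronic energy between the minima at the two ends of the path at B3LYP-D3(BJ)/def2-SVP in the gas phase. The second level yields a reaction energy of 18.1 kcal/mol in electronic energy between the minima at the two ends of the path at B3LYP/def2-SVP//B3LYP-D3(BJ)/def2-SVP in the gas phase. The third yields a reaction energy of 15.2 kcal/mol in electronic energy between the minima at the two ends of the path at M06-2X/def2-TZVP//B3LYP-D3(BJ)/def2-SVP in the gas phase.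

Then the shifts of the barrier. For the dispersion term, the calculation finds that at B3LYP-D3(BJ)/def2-SVP, in electronic energy, the D3(BJ) dispersion term moves the barrier, counted from the minimum at the reactant end of the path, by 0.0 kcal/mol, which counts as about the same. For the change of functional and basis set, the calculation finds that going from B3LYP-D3(BJ)/def2-SVP to M06-2X/def2-TZVP//B3LYP-D3(BJ)/def2-SVP, in electronic energy in the gas phase, raises the barrier, counted from the minimum at the reactant end of the path, by 2.0 kcal/mol.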